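`C[N-:9][N+:7]#[C:4]C(F)(F)F.C=CC[CH:2]=[CH2:8]`

A methyl group sits on N9 and a trifluoromethyl group on C4 in the reaction `C[N-:9][N+:7]#[C:4]C(F)(F)F.C=CC[CH:2]=[CH2:8]>>C=CC[C@@H:2]1[C:4](C(F)(F)F)=[N:7][N:9](C)[CH2:8]1`. The step drawn here, read from left to right, is a 1,3-dipolar cycloaddition of a nitrile imine to an alkene. In the nitrile imine `C[N-:9][N+:7]#[C:4]C(F)(F)F`, the reacting atoms run C4, N7, N9. C4 is joined to N7 by a triple bond and carries the trifluoromethyl group as its one substituent. N7 bears a formal positive charge and is bonded to C4 and N9 alone. N9 bears a formal negative charge and the methyl group. The alkene `C=CC[CH:2]=[CH2:8]` is a diene whose two carbon-carbon double bonds are separated by one methylene group. The double bond that reacts is C2-C8. C8 is a terminal methylene end, with two hydrogens and no other substituent. C2 carries one hydrogen and the methylene group that links it to the second double bond, a vinyl group drawn unchanged on the product side. Two bonds form: C4-C2 joins the carbon of the nitrile imine to the inner alkene carbon, and N9-C8 joins the methylated nitrogen to the terminal methylene end. In the same step C4-N7 drops to a double bond and C2-C8 drops to a single bond. N9-N7 is drawn as a single bond on each side of the arrow. At the saddle point the reacting atoms form a ring of five atoms. The product `C=CC[C@@H:2]1[C:4](C(F)(F)F)=[N:7][N:9](C)[CH2:8]1` holds a new ring of five atoms and carries no formal charges. In it C2 is a stereocentre, drawn with one configuration, and bears the side chain with the vinyl group. Geometries from B3LYP-D3(BJ)/def2-SVP; on them electronic energies in the gas phase, barriers from the complex of the two partners. The two molecules first bind to a complex that lies 0.7 kcal/mol below them at B3LYP/def2-SVP; from the separated molecules the saddle point stands at 9.9 kcal/mol: the barriers here count from the complex, where the climb starts. One caution: in a basis of this size each partner borrows the other's basis functions once the two are close, which lowers the complex and the transition state by a few kcal/mol against the separated molecules (basis-set superposition). This step's barrier reads 10.6 kcal/mol at B3LYP/def2-SVP and 8.5 kcal/mol at B3LYP-D3(BJ)/def2-SVP, a move by -2.1 kcal/mol. For that change the class's median is -2.2 kcal/mol over 285 steps computed alike; eight of ten lie between -3.2 kcal/mol and -1.2 kcal/mol; this step lies inside that span. In eight of ten or more of these steps the class's median, added to the barrier at B3LYP/def2-SVP, gave the barrier at B3LYP-D3(BJ)/def2-SVP to within 1.0 kcal/mol: on a next step of the class computed alike allow for that much. This step's own sum, 8.4 kcal/mol, misses its barrier at B3LYP-D3(BJ)/def2-SVP by 0.1 kcal/mol: within the allowance; with nothing added the two barriers lie 2.1 kcal/mol apart; this step is one of the 285 steps counted.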